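The forecaster could see the structures and the bonds that change, and it could see no number of the calculation. As drawn, the step is `[C@H]1(O)[C@H](SC[c:4]2[cH:8][n:3](nn2)[C@H]2O[C@H]([C@H]([C@H]([C@@H]2O)O)O)CO)O[C@H](CO)[C@@H]([C@@H]1O)O.[CH3:9]>>[CH3:9][C@@H:8]1[N:3](N=N[C:4]1CS[C@@H]1O[C@H](CO)[C@H](O)[C@H](O)[C@H]1O)[C@H]1O[C@H]([C@H]([C@@H](O)[C@@H]1O)O)CO`. N3 of the five-membered ring carries a sugar ring, and C4 carries a methylene group joined through sulfur to a second sugar ring. C8 is the ring carbon bearing hydrogen, and C8-C9 forms there. The drawing shows an addition of a small carbon radical to a ring carbon of a five-membered aromatic ring.

The forecaster reasoned that C8 would turn from planar to tetrahedral and that the ring would give up its aromatic stabilisation. The unpaired electron was expected to lie on C4 and to spread into the adjacent nitrogen-nitrogen double bond. The forecaster judged that polarity would bring neither strong acceleration nor strong retardation. The sugar at N3 should add a minor penalty, since a small methyl group could approach from a ring face. To the forecaster, methyl addition to a benzene-like ring was the closest comparison. The forecaster argued that a strong new carbon-carbon bond and a delocalised radical would offset the cost of disrupting the ring. The triazole should be less aromatic than benzene, but its adduct radical should also be less well stabilised. These two effects would roughly cancel, and the forecaster inferred a barrier from that balance. The step should be moderately exothermic, which should point to a fairly early transition state. The forming bond should therefore remain long.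

For the energies, barriers count from the separated molecules, as gas-phase electronic energy. The origin of energies and geometries is OrbMol v2, a neural network potential.

The calculation arrives at a barrier of 6.8 kcal/mol. The blind forecast of 9.0 kcal/mol for the barrier proved 2.2 kcal/mol too high. The balance of the whole step comes to a -26.1 kcal/mol reaction energy, between the isolated, relaxed molecules of both sides. The path was followed from a single initial conformer.

Now the geometry. The ring of the substrate has C8-C4 at 1.37 Å at the path's reactant end and N3-C8 measuring 1.35 Å at the reactant end. The ring then shows C8-C4 of length 1.40 Å at the saddle point and N3-C8 measuring 1.36 Å in the transition structure. Next come C8-C4 measuring 1.49 Å at the path's product end and N3-C8 measuring 1.45 Å at the path's end. The new bond appears with a C8-C9 distance of 1.52 Å at the path's product end. The bond in the making shows C8-C9 at 2.22 Å in the transition state. The guess of 2.25 Å for C8-C9 ended up 0.03 Å too long. The potential approximates ωB97M-V in def2-TZVPD. A correction fitted to DFT on like steps raised the energy of the separated reactants by four tenths of a kcal/mol.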